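`C[C:5]1=[C:8](c2ccc(F)cc2)[CH2:1][N:2]=[N:4][CH2:3]1>>C[C:5]([C:8](c1ccc(F)cc1)=[CH2:1])=[CH2:3].[N:2]#[N:4]`

`C[C:5]1=[C:8](F)[CH2:1][N:2]=[N:4][CH2:3]1>>C[C:5]([C:8](F)=[CH2:1])=[CH2:3].[N:2]#[N:4]`

The two reactions shown share their class: either one, taken from left to right as drawn, is a retro-Diels-Alder loss of dinitrogen from a 3,6-dihydropyridazine to a diene.

One group on C8 separates the two structures: the 4-fluorophenyl member has a 4-fluorophenyl group there, the fluoro member a single fluorine atom. The left-hand side of each reaction is one six-membered ring, built from C1, N2, N4, C3, C5 and C8. The right-hand side is two molecules: an open-chain diene running C1, C8, C5, C3, and dinitrogen, made of N2 and N4. The same bonds change in both reactions. C1-N2 breaks and C3-N4 breaks, which opens the ring and leaves N2 and N4 bonded only to each other. C1-C8 rises to a double bond, and so does C5-C3. C8-C5 drops to a single bond. N2-N4 becomes a triple bond. The changed group stands on C8 on both sides, an atom whose bonds change: a ring carbon on the left, an inner carbon of the diene on the right. In the fluoro member the fluorine is bonded to C8 itself. In the 4-fluorophenyl member a carbon of the benzene ring is bonded to C8, and the fluorine sits further off, at the opposite end of that ring.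

Both reaction energies are defined alike: the difference between the separate, relaxed molecules of the two sides, with the left-hand side subtracted; only the medium changes; the reaction energies stay electronic and at B3LYP-D3(BJ)/def2-SVP; in the solvent model no structure is relaxed again: reactants and products stand as optimised in the gas phase; two reaction energies within 1.0 kcal/mol of each other are too close to call; otherwise the more negative one is named as the lower.

For the reaction energy in the gas phase the calculation returns -29.0 kcal/mol for the 4-fluorophenyl member and -33.4 kcal/mol for the fluoro member; the fluoro member's reaction energy is the lower of the two, by 4.4 kcal/mol.

In a conductor-like polarizable continuum model of toluene the 4-fluorophenyl member shows a reaction energy of -26.8 kcal/mol, the fluoro member one of -31.5 kcal/mol, so that the fluoro member lies 4.7 kcal/mol lower.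

Subtracting the 4-fluorophenyl member's reaction energy from the fluoro member's gives the energy of a formal exchange: the fluoro member's reaction forwards, the 4-fluorophenyl member's backwards.

Putting the conductor-like model of toluene in place of the gas phase shifts the 4-fluorophenyl member's reaction energy by +2.2 kcal/mol and the fluoro member's by +1.9 kcal/mol; the difference was -4.4 kcal/mol and becomes -4.7 kcal/mol: a change of 0.3 kcal/mol.

For this class the count runs over 315 pairs, which draw on 253 reactions: one reaction energy shifts by 1.7 kcal/mol and a pair's difference by 0.2 kcal/mol (median sizes); in eight pairs out of ten the difference changes by 0.4 kcal/mol at most; for the 240 pairs that can be ranked in the gas phase, the ranking in the conductor-like model of toluene is the same in 233, reversed in none and too close to call in 7; this pair is part of that count.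

If the pair is a new one of this class, the difference in the gas phase serves as the estimate in the conductor-like model of toluene, to within 0.4 kcal/mol eight times out of ten; in 233 of the 240 ranked pairs the lower member stays the same; the 0.2 kcal/mol of a difference compares with 1.7 kcal/mol for a reaction energy on its own: at least double; what is measured is the change of medium, not the error of the continuum model.

The rule, applied to this pair, misses by 0.3 kcal/mol, within the 0.4 kcal/mol allowed; and the fluoro member keeps the lower reaction energy from the gas phase to the conductor-like model of toluene.

How often such an estimate holds was counted on some computed cases of the class; for further cases it may hold less often.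

With the geometries unchanged, a better level, ωB97M-V/def2-TZVP, gives gas-phase reaction energies of -34.8 kcal/mol for the 4-fluorophenyl member and -38.9 kcal/mol for the fluoro member.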